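Study notes: one ketene, one aldehyde, one halogen swapped.

Two ketenes, `O=[C:8]=[CH:7]F` and `O=[C:8]=[CH:7]Cl`, each meet the same aldehyde, `CC(C)(C)OCC=O`. The fluoro member has fluorine on C7, the chloro member has chlorine on C7, and a hydrogen sits beside the halogen in both. The whole step for the fluoro member is `O=[C:8]=[CH:7]F.CC(C)(C)OC[CH:4]=[O:3]>>CC(C)(C)OC[C@H:4]1[C@@H:7](F)[C:8](=O)[O:3]1`. So the varied group stands directly on a reacting atom: C7-C4 forms. Next door is C8, the central ketene carbon, and C8-O3 forms there. C7-C8 drops to a single bond, and C4-O3 drops to a single bond. On the aldehyde side, C4 carries a hydrogen and a tert-butoxymethyl group. Each product, `CC(C)(C)OC[C@@H]1OC(=O)[C@@H]1F` and `CC(C)(C)OC[C@@H]1OC(=O)[C@@H]1Cl`, has a four-membered ring.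

What would the halogen do, going by the structures alone? The forecaster pictured the attack of O3 on C8 as the event that sets the barrier height. It reasoned that draining electron density from C8 through the bond framework would lower the barrier. The forecaster argued that fluorine would withdraw more strongly than chlorine and would make C8 more electrophilic. It also reasoned that fluorine on the doubly bonded C7 would be happier once that carbon turned tetrahedral. The forecaster thought chlorine would be the better stabiliser of negative charge at C7. It judged that effect to be the smaller one next to the activation of C8. The forecaster concluded that the fluoro member would have the lower barrier, and it guessed the size of the gap.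

What follows is electronic energy at ωB97M-V/def2-TZVP on geometries from B3LYP-D3(BJ)/def2-SVP in the gas phase wherever nothing else is named, with each barrier counted from the separated molecules. The blind forecast that the fluoro member would have the lower barrier holds: the barrier in electronic energy above the separated molecules at ωB97M-V/def2-TZVP//B3LYP-D3(BJ)/def2-SVP in the gas phase for the fluoro member, 10.9 kcal/mol, is lower than that for the chloro member, 19.4 kcal/mol. On the size of the gap, the blind forecast of 2.0 kcal/mol for the gap by which the fluoro member would lie below the other, both barriers taken in electronic energy above the separated molecules at ωB97M-V/def2-TZVP//B3LYP-D3(BJ)/def2-SVP in the gas phase, came out 6.5 kcal/mol too small. Read from one member to the other, the barrier in electronic energy above the separated molecules at ωB97M-V/def2-TZVP//B3LYP-D3(BJ)/def2-SVP in the gas phase of the chloro member lies 8.5 kcal/mol above that of the fluoro member. From the geometry optimisation's own energies, the barrier in electronic energy above the separated molecules at B3LYP-D3(BJ)/def2-SVP in the gas phase for the fluoro member, 6.6 kcal/mol, is lower than that for the chloro member, 12.9 kcal/mol.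

Now the two saddle points, bond by bond. The halogen sits on C7. Start with the new bond at that atom. C7-C4 at the transition state of the chloro member, 2.51 Å, is longer than that bond at the transition state of the fluoro member, 2.32 Å. The other new bond joins C8 to O3, and C8-O3 at the transition state of the fluoro member, 1.88 Å, is longer than that bond at the transition state of the chloro member, 1.62 Å.

For progress along each bond, bond orders are Wiberg bond orders in the IAO basis, at B3LYP-D3(BJ)/def2-SVP. At the transition state of the chloro member, C7-C4 is less advanced than C8-O3. As for how evenly the two bonds change, the synchronicity at the transition state of the fluoro member, 0.85, is larger than that at the transition state of the chloro member, 0.61. Placed along the path, the transition state of the fluoro member is early, and the transition state of the chloro member is central. At the product end of the step, the reaction energy in electronic energy between the separate, relaxed molecules of the two sides at ωB97M-V/def2-TZVP//B3LYP-D3(BJ)/def2-SVP in the gas phase for the chloro member, -39.7 kcal/mol, is higher than that for the fluoro member, -46.8 kcal/mol.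

One quantity left to set beside the barriers. The mean share of their change in bond order that the two forming bonds have made at the transition state of the chloro member, 40%, is larger than that at the transition state of the fluoro member, 29%. Does this mean share go along with the barrier in this pair?

In this pair the lower barrier in electronic energy above the separated molecules at ωB97M-V/def2-TZVP//B3LYP-D3(BJ)/def2-SVP in the gas phase goes with the smaller mean share of their change in bond order that the two forming bonds have made at the transition state.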